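Let us put on the board what the forecaster could see: the labelled reaction `C[CH:1](C)[CH:4]1[CH:7]=[C:9]1O>>O[C:9]1=[C:4]=[CH:7]1.C[CH2:1]C`, the list of bonds that change, and the method that was going to be used. What it could not see is any energy, any length, any bond order.

We read the drawing ourselves. The reactant `C[CH:1](C)[CH:4]1[CH:7]=[C:9]1O` is a three-membered carbon ring. C4 carries the hydrogen H4 and the isopropyl carbon C1. C9 carries the hydroxy group, and C7 is the remaining ring carbon. On the right we have `O[C:9]1=[C:4]=[CH:7]1` and propane, `C[CH2:1]C`. C1-C4 breaks, H4-C4 breaks, and C1-H4 forms. Both departing partners come off the same ring carbon.

Now the reasoning of the forecaster. The forecaster pictured an unassisted elimination of an alkane from one carbon. It reasoned that the hydroxy group is too remote from the breaking bonds to help (probably a mistake, since that group is a π donor on C9, right next to C4), and it thought that the methyl groups on C1 would help only marginally. The forecaster argued that the tight array of reacting atoms is intrinsically disfavoured and would demand a very large distortion. It also judged the small ring with two cumulated double bonds to be a very costly product. The forecaster concluded that the barrier should be among the highest for closed-shell eliminations. It inferred from the costly product that the transition state would look like the products. C1-C4 was expected to be essentially gone there, and H4 was expected to sit already close to C1.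

We turn to the optimised saddle point and start with geometry. In the reactant we find C1-C4 measuring 1.53 Å at the reactant end of the path. The stretched carbon-carbon contact appears as C1-C4 measuring 2.34 Å at the transition state. For this distance, the forecast of 2.25 Å for C1-C4 was 0.09 Å too short, which counts as a hit.

Next we ask where the hydrogen sits. The saddle point has C1-H4 measuring 1.75 Å, and C1-H4 at the transition state, 1.75 Å, is longer than H4-C4, 1.11 Å. The blind forecast of 1.40 Å for C1-H4 at the transition state was 0.35 Å too short.

How does the structure move along its unstable direction? The frequency analysis returns a single imaginary frequency of 1051i cm-1, and of the stretching of the three forming and breaking bonds in the imaginary mode, C1-H4 makes up 94%.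

Before we count how far each bond has come, a word on bookkeeping: the bond orders are of Wiberg's kind, in the IAO basis and the charges are IAO charges, at B3LYP-D3(BJ)/def2-SVP. With that in hand, C1-C4 stands at 45% of its change in bond order at the transition state. For the two bonds to hydrogen, C1-H4 stands at 11% of its change in bond order, and H4-C4 stands at 12% of its change in bond order. We also note that on average the three forming and breaking bonds stand at 23% of their change in bond order. On the question of where the saddle point lies along the path, the blind forecast that the transition state would be late does not hold: the saddle point is early.

The energy remains. Our convention: what follows is electronic energy at M06-2X/def2-TZVP on geometries from B3LYP-D3(BJ)/def2-SVP in the gas phase wherever nothing else is named, with each barrier counted from the minimum at the reactant end of the path. Between the two ends the calculation gives a reaction energy of 35.7 kcal/mol in electronic energy between the minima at the two ends of the path at M06-2X/def2-TZVP//B3LYP-D3(BJ)/def2-SVP in the gas phase. The climb to the saddle point comes out as an 81.1 kcal/mol barrier in electronic energy above the minimum at the reactant end of the path at M06-2X/def2-TZVP//B3LYP-D3(BJ)/def2-SVP in the gas phase. Set against that number, the blind forecast of 88.0 kcal/mol for the barrier in electronic energy above the minimum at the reactant end of the path at M06-2X/def2-TZVP//B3LYP-D3(BJ)/def2-SVP in the gas phase was 6.9 kcal/mol too high.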